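Which bonds change in the reaction `C=C[N:3]=[N+:2]=[N-:5].CC/[CH:8]=[CH:9]/C=O>>C=C[N:3]1[N:2]=[N:5][C@H:8](CC)[C@H:9]1C=O`, and what barrier does the calculation give for this step across its settings?

The azide carries a vinyl group on N3, and N3 is joined to N2, the middle nitrogen of the chain N3, N2, N5. The end nitrogen N5 bears no substituent. As drawn, N2 carries a formal positive charge, N5 a formal negative charge, and N3 none. In the other partner, C8 and C9 are the two carbons of the double bond. C8 bears an ethyl group and one hydrogen. C9 bears a formyl group and one hydrogen, and the aldehyde's carbon-oxygen double bond stands next to C9. The ethyl and formyl groups lie on opposite sides of the double bond as drawn.

The two ends of the azide chain, N3 and N5, are the nitrogens that take up the alkene carbons. The product shows which end meets which carbon: N3 is joined to C9, the carbon with the formyl group, and N5 is joined to C8, the carbon with the ethyl group. N3-C9 and N5-C8 are therefore the two new bonds. Nothing leaves, and every atom of both partners stays in the product. The product's ring counts five atoms: N3, N2, N5, C8 and C9. The vinyl group stays on N3, now a ring nitrogen, and the formal charges of the azide are gone. The formyl group stands on the ring carbon next to N3, and the ethyl group stands on the ring carbon next to N5. At the transition state the reacting atoms form a ring of five atoms, and the aldehyde's carbonyl group is s-trans to the reacting C8-C9 double bond.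

Energies are electronic, at B3LYP-D3(BJ)/def2-SVP; the barrier is counted from the complex of the two partners; each number in a solvent rests on single points at the gas-phase geometries and is set against the gas phase; 0.5 kcal/mol or less counts as about the same. For this saddle point the calculation finds a barrier of 19.2 kcal/mol in the gas phase. In the conductor-like model acetonitrile raises the barrier by 0.9 kcal/mol and toluene raises it by 0.5 kcal/mol: the second counts as about the same as in the gas phase. In SMD acetonitrile raises the barrier by 0.3 kcal/mol and toluene lowers it by 0.2 kcal/mol: both count as about the same as in the gas phase. Between the conductor-like model and SMD the barrier differs most for toluene: by 0.7 kcal/mol, SMD's being the lower. The charges are IAO charges. The labelled atoms are N3, N2 and N5 of the azide chain and C8 and C9 of the alkene, and at them N3-C9 and N5-C8 form, N3-N2 drops to a single bond and C9-C8 drops to a single bond. At the transition state the labelled atoms bear 0.30 e less charge, signs aside, than at the reactant end of the path. Take 100 steps computed alike whose labelled atoms bear over 0.10 e less charge, signs aside, at the transition state: acetonitrile in the conductor-like model lowers the barrier in 31 of them, leaves it about the same in 35 and raises it in 34; this step is among the 34 with the higher barrier; in SMD acetonitrile leaves this step's barrier about the same.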